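`C[C:5]1=[CH:6][C@@H:4](c2cccnc2)[O:9]1>>C[C:5](/[CH:6]=[CH:4]/c1cccnc1)=[O:9]`

`C[C:5]1=[CH:6][C@@H:4](c2ccncc2)[O:9]1>>C[C:5](/[CH:6]=[CH:4]/c1ccncc1)=[O:9]`

As drawn, from left to right, either reaction is a four-electron ring opening of a 2H-oxete.

The 3-pyridyl member and the 4-pyridyl member share the same reacting core. Each reactant holds a four-membered ring of one oxygen and three carbons, with a carbon-carbon double bond inside the ring. Around that ring stand C5, C6, C4 and O9, in this order, and O9 is bonded to both C4 and C5. C5 carries a methyl group and is double-bonded to C6, which carries one hydrogen. C4 is the saturated ring carbon, with one hydrogen and the pyridyl ring on it. In both members O9-C4 breaks, and no bond forms between atoms that were apart. O9-C5 rises to a double bond, C6-C4 rises to a double bond, and C5-C6 drops to a single bond. The one group that differs is the pyridyl ring, which stands directly on C4, an end of the breaking bond. In the 3-pyridyl member one ring carbon separates the ring nitrogen from the carbon bound to C4; in the 4-pyridyl member the nitrogen stands opposite that carbon. Each product is an open-chain methyl ketone, with O9 as the carbonyl oxygen on C5 and the pyridyl ring on C4 of a trans C6-C4 double bond.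

The barriers are given in electronic energy, all of them at B3LYP-D3(BJ)/def2-SVP; the geometries come from the gas phase for both media; gaps of 1.0 kcal/mol or less are left uncalled; both members' barriers are counted from the reactant at its lowest located minimum. In the gas phase, the 3-pyridyl member has a barrier of 18.4 kcal/mol and the 4-pyridyl member one of 19.9 kcal/mol; the gap is 1.5 kcal/mol, and the lower barrier is the 3-pyridyl member's. In a conductor-like polarizable continuum model of acetonitrile the calculation gives 16.9 kcal/mol for the 3-pyridyl member and 19.0 kcal/mol for the 4-pyridyl member; between the two lies a gap of 2.1 kcal/mol, the 3-pyridyl member being the lower. With the change of medium the 3-pyridyl member's barrier moves by -1.5 kcal/mol and the 4-pyridyl member's by -0.9 kcal/mol; the gap, the 4-pyridyl member's barrier less the 3-pyridyl member's, goes from +1.5 kcal/mol to +2.1 kcal/mol: a move of 0.6 kcal/mol. Across 368 counted pairs of 264 reactions in this class, the same change of medium moves a barrier by 1.8 kcal/mol in the median and a pair's gap by 0.4 kcal/mol, sizes without sign; eight of ten gaps move by 0.9 kcal/mol or less; 296 of the pairs have a gap that is called in the gas phase: in the conductor-like model of acetonitrile the order is kept in 287 of these, turned round in none and too close to call in 9; this pair is one of those counted. If a further pair of this class is in question, the gap in the gas phase carries over to the conductor-like model of acetonitrile as it is, within 0.9 kcal/mol in eight cases of ten; against a gap's 0.4 kcal/mol, a barrier's own median move is 1.8 kcal/mol: twice as much or more; how true the continuum model is lies outside these numbers. Worked on this pair: a move of 0.6 kcal/mol, within the allowance of 0.9 kcal/mol; the pair's order holds: the 3-pyridyl member has the lower barrier in the gas phase and in the conductor-like model of acetonitrile.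

How often such an estimate holds was counted on some computed cases of the class; for further cases it may hold less often.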